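Here is the step as drawn, class: `[CH2:8]=[CH:9][CH:7]=[CH2:4].C[C:2](C)=[CH:1]C=O>>C[C:2]1(C)[CH2:8][CH:9]=[CH:7][CH2:4][C@@H:1]1C=O`. What sits on the reacting atoms? In the four-carbon partner, C8 and C4 are the two methylene ends, and C9 and C7 stand between them, carrying one hydrogen each. Now look at the other partner. C2 carries two methyl groups, while its neighbour across the double bond, C1, carries one hydrogen and the formyl group. Which bonds have to form? You can read them straight off the labels: C8-C2 and C4-C1. Count round the product and you will find a six-membered ring, with both methyl groups on C2 and the formyl group on the adjacent C1. What happens to the old bonds? C9-C7 rises to a double bond, and C8-C9, C7-C4 and C2-C1 each drop to a single bond.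

As drawn, from left to right, this step is a Diels-Alder reaction.

Where does the geometry come from? The saddle point and the minima on both sides were optimised at B3LYP-D3(BJ)/def2-SVP, and every other level you meet today is a single point on those geometries. At the saddle point, the reacting atoms form a ring of six atoms, and the transition state is exo, with the formyl group s-cis to the reacting C2-C1 double bond.

So what is still open? How high is the barrier? What does the reaction energy come to? And how far do those numbers differ from level to level?

Let us fix our terms: the setting, unless another is named: electronic energy, B3LYP-D3(BJ)/def2-SVP, the gas phase, with a barrier measured from the separated molecules. The calculation gives a barrier that comes to 16.1 kcal/mol above the separated molecules, in electronic energy at B3LYP-D3(BJ)/def2-SVP in the gas phase. And the product side? For that you get a reaction energy that comes to -38.8 kcal/mol between the separate, relaxed molecules of the two sides, in electronic energy at B3LYP-D3(BJ)/def2-SVP in the gas phase.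

Now keep the basis set and turn to B3LYP/def2-SVP. Here you find a barrier that comes to 27.2 kcal/mol above the separated molecules, in electronic energy at B3LYP/def2-SVP//B3LYP-D3(BJ)/def2-SVP in the gas phase. The product side now stands at a reaction energy that comes to -28.7 kcal/mol between the separate, relaxed molecules of the two sides, in electronic energy at B3LYP/def2-SVP//B3LYP-D3(BJ)/def2-SVP in the gas phase. What is the shift? Set against B3LYP-D3(BJ)/def2-SVP, B3LYP/def2-SVP//B3LYP-D3(BJ)/def2-SVP raises the barrier, counted from the separated molecules, by 11.1 kcal/mol; both barriers are in electronic energy in the gas phase.

Next, take the other basis set, B3LYP-D3(BJ)/def2-TZVP. On the same structures, this single point yields a barrier that comes to 19.2 kcal/mol above the separated molecules, in electronic energy at B3LYP-D3(BJ)/def2-TZVP//B3LYP-D3(BJ)/def2-SVP in the gas phase. For the overall step, you read a reaction energy that comes to -31.7 kcal/mol between the separate, relaxed molecules of the two sides, in electronic energy at B3LYP-D3(BJ)/def2-TZVP//B3LYP-D3(BJ)/def2-SVP in the gas phase. And the shift this time? Set against B3LYP-D3(BJ)/def2-SVP, B3LYP-D3(BJ)/def2-TZVP//B3LYP-D3(BJ)/def2-SVP raises the barrier, counted from the separated molecules, by 3.1 kcal/mol; both barriers are in electronic energy in the gas phase.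

One level remains, M06-2X/def2-TZVP. Its single point delivers a barrier that comes to 20.3 kcal/mol above the separated molecules, in electronic energy at M06-2X/def2-TZVP//B3LYP-D3(BJ)/def2-SVP in the gas phase. Across the whole step, you have a reaction energy that comes to -41.0 kcal/mol between the separate, relaxed molecules of the two sides, in electronic energy at M06-2X/def2-TZVP//B3LYP-D3(BJ)/def2-SVP in the gas phase. Last, the shift for this case: set against B3LYP-D3(BJ)/def2-SVP, M06-2X/def2-TZVP//B3LYP-D3(BJ)/def2-SVP raises the barrier, counted from the separated molecules, by 4.2 kcal/mol; both barriers are in electronic energy in the gas phase.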